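`C[Si](C)(C)O[C@@H:1]([CH:7]=[CH2:4])[O:2][C:9](C(F)(F)F)=[NH:8]`

A: Look at C1 in the drawing. It carries a trimethylsilyloxy group, the vinyl group made of C7 and C4, and O2. From O2 the chain runs on to C9, which bears a trifluoromethyl group and the imine nitrogen N8. Drawn out, the step is `C[Si](C)(C)O[C@@H:1]([CH:7]=[CH2:4])[O:2][C:9](C(F)(F)F)=[NH:8]>>C[Si](C)(C)O/[CH:1]=[CH:7]/[CH2:4][NH:8][C:9](C(F)(F)F)=[O:2]`.

B: Which bonds have to change between the two sides?

A: N8-C4 forms and O2-C1 breaks. C9-O2 rises to a double bond, while N8-C9 drops to a single bond. C1-C7 rises to a double bond, and C7-C4 drops to a single bond.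

A: The step drawn here, read from left to right, is a [3,3]-sigmatropic rearrangement of an allylic imidate to an amide (the Overman type).

B: And the saddle point between the two sides?

A: At the saddle point the reacting atoms form a ring of six atoms, in a chair shape. That saddle point and the minima on both sides were optimised at B3LYP-D3(BJ)/def2-SVP.

B: Then two questions are open. How high is the barrier at that level, and how far does the number differ at other levels on those same structures?

A: Energies are given in electronic energy at B3LYP-D3(BJ)/def2-SVP in the gas phase and a barrier is counted from the reactant at its lowest located minimum, unless something else is named. For this step the calculation finds a 20.8 kcal/mol barrier above the reactant at its lowest located minimum, in electronic energy at B3LYP-D3(BJ)/def2-SVP in the gas phase.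

B: What about B3LYP/def2-SVP?

A: There the step has a 22.5 kcal/mol barrier above the reactant at its lowest located minimum, in electronic energy at B3LYP/def2-SVP//B3LYP-D3(BJ)/def2-SVP in the gas phase.

B: And another basis set, B3LYP-D3(BJ)/6-31G(d)?

A: That single point shows a 19.8 kcal/mol barrier above the reactant at its lowest located minimum, in electronic energy at B3LYP-D3(BJ)/6-31G(d)//B3LYP-D3(BJ)/def2-SVP in the gas phase.

B: Keep that basis set and take M06-2X/6-31G(d).

A: The step then has a 29.5 kcal/mol barrier above the reactant at its lowest located minimum, in electronic energy at M06-2X/6-31G(d)//B3LYP-D3(BJ)/def2-SVP in the gas phase.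

B: Two remain: PBE0-D3(BJ)/def2-TZVP and ωB97X-D/def2-SVP.

A: One single point yields a 23.8 kcal/mol barrier above the reactant at its lowest located minimum, in electronic energy at PBE0-D3(BJ)/def2-TZVP//B3LYP-D3(BJ)/def2-SVP in the gas phase. The other yields a 27.7 kcal/mol barrier above the reactant at its lowest located minimum, in electronic energy at ωB97X-D/def2-SVP//B3LYP-D3(BJ)/def2-SVP in the gas phase.

B: Now the reaction energies, in the same order of levels.

A: For the step from the imidate to the amide, the calculation finds a reaction energy that comes to -17.2 kcal/mol between the reactant and the product, each at its lowest located minimum, in electronic energy at B3LYP-D3(BJ)/def2-SVP in the gas phase. Next comes a reaction energy that comes to -19.6 kcal/mol between the reactant and the product, each at its lowest located minimum, in electronic energy at B3LYP/def2-SVP//B3LYP-D3(BJ)/def2-SVP in the gas phase. Then there is a reaction energy that comes to -15.9 kcal/mol between the reactant and the product, each at its lowest located minimum, in electronic energy at B3LYP-D3(BJ)/6-31G(d)//B3LYP-D3(BJ)/def2-SVP in the gas phase. The single point after that has a reaction energy that comes to -13.9 kcal/mol between the reactant and the product, each at its lowest located minimum, in electronic energy at M06-2X/6-31G(d)//B3LYP-D3(BJ)/def2-SVP in the gas phase. The remaining two are a reaction energy that comes to -18.9 kcal/mol between the reactant and the product, each at its lowest located minimum, in electronic energy at PBE0-D3(BJ)/def2-TZVP//B3LYP-D3(BJ)/def2-SVP in the gas phase, and a reaction energy that comes to -18.5 kcal/mol between the reactant and the product, each at its lowest located minimum, in electronic energy at ωB97X-D/def2-SVP//B3LYP-D3(BJ)/def2-SVP in the gas phase.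

B: Back to the barrier. How far does each single point stand from the geometry's own level, taken in the same order?

A: Going from B3LYP-D3(BJ)/def2-SVP to B3LYP/def2-SVP//B3LYP-D3(BJ)/def2-SVP, in electronic energy in the gas phase, raises the barrier, counted from the reactant at its lowest located minimum, by 1.7 kcal/mol. Going from B3LYP-D3(BJ)/def2-SVP to B3LYP-D3(BJ)/6-31G(d)//B3LYP-D3(BJ)/def2-SVP, in electronic energy in the gas phase, moves the barrier, counted from the reactant at its lowest located minimum, by 1.0 kcal/mol: the two values count as about the same.

B: And the next one?

A: Going from B3LYP-D3(BJ)/def2-SVP to M06-2X/6-31G(d)//B3LYP-D3(BJ)/def2-SVP, in electronic energy in the gas phase, raises the barrier, counted from the reactant at its lowest located minimum, by 8.7 kcal/mol.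

B: And the two that remain?

A: Going from B3LYP-D3(BJ)/def2-SVP to PBE0-D3(BJ)/def2-TZVP//B3LYP-D3(BJ)/def2-SVP, in electronic energy in the gas phase, raises the barrier, counted from the reactant at its lowest located minimum, by 3.0 kcal/mol. Going from B3LYP-D3(BJ)/def2-SVP to ωB97X-D/def2-SVP//B3LYP-D3(BJ)/def2-SVP, in electronic energy in the gas phase, raises the barrier, counted from the reactant at its lowest located minimum, by 6.9 kcal/mol.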